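On seeing `CC(C)C[C:4]1(C)[O:3][NH:5]1` beside `CC(C)C/[C:4](C)=[NH+:5]\[O-:3]`, the forecaster thought of a three-membered ring that opens to a chain with separated formal charges. The ring is made of C4, O3 and N5. C4 carries a methyl group and an isobutyl group, and N5 carries a hydrogen. Between the two drawings C4-O3 breaks, and C4-N5 rises to a double bond. In the product N5 bears a formal positive charge and O3 a formal negative one.

The forecaster reasoned that positive character would build on C4 and negative character on O3 as the carbon-oxygen bond stretches. It reasoned that the two alkyl groups on C4 would donate electron density into this polarised stretching, and that they would thereby bring the barrier down. The nitrogen lone pair was expected to supply the new double bond readily. The forecaster argued that only one bond had to be given up, so the barrier should come out neither small nor extreme. For the geometry, the forecaster pictured the carbon-oxygen distance stretched beyond its ring value, and it expected that distance to remain short of the separation in the open product. An energy release on opening would by itself suggest a saddle point before the middle. The forecaster judged that the required elongation should offset this, and its guess for the position was central.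

Now the saddle point itself, where the three reacting atoms form a ring of three. Here bond orders are Wiberg bond orders in the IAO basis and charges are IAO charges, at B3LYP-D3(BJ)/def2-SVP on the data set's geometries. The calculation gives C4-O3 measuring 2.03 Å at the transition state, with a bond order of 0.41 for C4-O3. On the breaking bond's share: C4-O3 has made 88% of its change in bond order. The two other ring bonds show a bond order of 1.33 for C4-N5 and a bond order of 1.00 for N5-O3. The polarisation across the opening bond appears as a charge of 0.32 e on C4 and a charge of -0.55 e on O3.

The question of height needs a convention: energies are given in electronic energy at B3LYP-D3/TZVP in the gas phase, unless something else is named, and a barrier is counted from the reactant as the data set optimised it on its own. The RGD1 data set gives the energies, at B3LYP-D3/TZVP; ours, on the set's geometries, are the bond orders and charges, at B3LYP-D3(BJ)/def2-SVP; the set assigned the saddle point to this reaction with a trained classifier, and it reports no path followed from it at a DFT level. For the opening of the ring the calculation gives a barrier in electronic energy at B3LYP-D3/TZVP in the gas phase (above the reactant as the data set optimised it on its own) that comes to 38.7 kcal/mol. Between the two sides it gives a reaction energy of -11.6 kcal/mol in electronic energy at B3LYP-D3/TZVP in the gas phase (between the molecules of the two sides, each as the data set optimised it on its own). For the way back, the closure of the ring, it gives a 50.2 kcal/mol reverse barrier in electronic energy at B3LYP-D3/TZVP in the gas phase (above the product as the data set optimised it on its own).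

The verdicts can be set down item by item. On the length of the breaking bond: the blind forecast of 2.05 Å for C4-O3 at the transition state was 0.02 Å too long, which counts as a hit. On the height: the blind forecast of 29.0 kcal/mol for the barrier in electronic energy at B3LYP-D3/TZVP in the gas phase (above the reactant as the data set optimised it on its own) was 9.7 kcal/mol too low. On the position of the saddle point: the blind forecast that the transition state would be central does not hold: this is a late transition state.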